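`C1O[CH2:9][CH2:1][CH2:5][CH:8]=[CH:4]1`

Start with the ring of six reacting atoms at the saddle point, H9, C4, C8, C5, C1 and C9, and with the reaction as drawn: `C1O[CH2:9][CH2:1][CH2:5][CH:8]=[CH:4]1>>C(O[CH:9]=[CH2:1])[CH2:4][CH:8]=[CH2:5]`. A carbon-hydrogen bond forms, a carbon-carbon bond breaks, a carbon-hydrogen bond breaks, two carbon-carbon single bonds become double bonds and a carbon-carbon double bond becomes a single bond: this step and the other members of its class, steps that start from one molecule, taken from two public data sets and computed anew, share this pattern of bonds. The class takes in which changing bonds share an atom and leaves out all else in a structure; in size the members go up to 10 non-hydrogen atoms.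

What is the reactant? You have a seven-membered ring of six carbons and one oxygen, a cyclic ether with one carbon-carbon double bond, between C4 and C8. The oxygen is bonded to C9 and to an unlabelled methylene carbon, and that methylene carbon is bonded to C4. C9 carries two hydrogens, one of them H9. C1 and C5 are methylene carbons in the chain from C9 to C8, and C8 and C4 bear one hydrogen each. Which bonds change? C1-C5 breaks, and that opens the ring. C9-H9 breaks and C4-H9 forms. C1-C9 rises to a double bond, C8-C5 rises to a double bond, and C4-C8 drops to a single bond. What do you have in the product? An open-chain ether: the oxygen now carries a vinyl group, with one hydrogen left on C9 and a methylene end at C1, C4 bears two hydrogens, and the new double bond from C8 ends in the methylene carbon C5.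

In this class one molecule passes through the saddle point; its barriers here are measured from the minimum at the reactant end of the path, at B3LYP-D3(BJ)/def2-SVP, gas phase, on that level's own geometries and harmonic frequencies. A barrier with zero-point energy is the electronic barrier plus the change in the energy that vibrations retain at absolute zero. This step's barrier goes from 64.4 kcal/mol in electronic energy to 59.5 kcal/mol with zero-point energy: by -4.9 kcal/mol. 41 steps counted for the class: a median correction of -4.3 kcal/mol, four in five between -5.2 kcal/mol and -3.6 kcal/mol; this step's correction lies inside that range. A margin of 0.9 kcal/mol around the electronic barrier less 4.3 kcal/mol took in at least four in five of these steps: keep it for a further step. For this step the median correction gives 60.1 kcal/mol, the computed barrier 59.5 kcal/mol: a gap of 0.6 kcal/mol, inside the margin.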